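The bonds to be made and broken are read from the reaction as drawn, `Cc1ccc([CH2:8]/[CH:2]=[CH:7]\[CH:5]=[CH2:4])cc1>>Cc1ccc(/[CH:8]=[CH:2]/[CH:7]=[CH:5]\[CH3:4])cc1`: H8-C4 is the bond that forms, and H8-C8 is the bond that breaks.

The step drawn here, read from left to right, is a [1,5]-sigmatropic hydrogen shift.

What is the reactant? It is an open chain of five carbons, running C8, C2, C7, C5, C4, with a para-methylphenyl group at the C8 end. The six-membered ring of that group is joined to C8, and its methyl group stands on the ring carbon opposite that junction.

What does each chain atom bear? C8 is a saturated carbon: it carries the ring, C2, H8 and one further hydrogen that has no label. The chain has two double bonds, C2-C7 and C5-C4, with the single bond C7-C5 between them. C2-C7 is drawn cis, with C8 and C5 on the same side of it. C4 is the terminal methylene carbon of the chain and bears two hydrogens. C2, C7 and C5 each bear one hydrogen and no other group. The aryl group at C8 is the one substituent on the chain.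

Which bonds of the chain change their order? C8-C2 rises to a double bond, and C7-C5 rises to a double bond. C2-C7 drops to a single bond, and C5-C4 drops to a single bond.

What is new in the product? C4 is now a methyl end, bearing the former H8 and two further hydrogens. C8 now bears the ring, C2 and a single hydrogen. The new double bond C8-C2 is drawn trans and stands directly on the ring, and the new double bond C7-C5 is drawn cis.

Counted from the reactant at its lowest located minimum; in this class one molecule passes through the saddle point; all at B3LYP-D3(BJ)/def2-SVP, geometries and harmonic frequencies too, as an ideal gas at 298.15 K and 1 atm. A Gibbs free energy of activation adds to the electronic barrier the changes in zero-point energy, thermal enthalpy and, times minus the temperature, entropy. The barrier goes from 31.0 kcal/mol in electronic energy to 29.0 kcal/mol in free energy: by -2.0 kcal/mol. In the 610 reactions counted for this class the median correction is -1.9 kcal/mol, four in five from -2.9 kcal/mol to -1.1 kcal/mol; here it lies inside that range. A margin of 1.0 kcal/mol around the electronic barrier less 1.9 kcal/mol took in at least four in five of these reactions: keep it for a further reaction. Here: 31.0 kcal/mol less 1.9 kcal/mol leaves 29.1 kcal/mol, against 29.0 kcal/mol computed: 0.1 kcal/mol apart, inside the margin.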